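`C[C:8](=[O:2])[C:7](C(F)F)=[C:3]=[O:5].FC(F)(F)[CH:1]=[O:4]>>C[C:8]1=[C:7](C(F)F)[C:3](=[O:5])[O:4][C@H:1](C(F)(F)F)[O:2]1`

`C[C:8](=[O:2])[C:7](CC#N)=[C:3]=[O:5].FC(F)(F)[CH:1]=[O:4]>>C[C:8]1=[C:7](CC#N)[C:3](=[O:5])[O:4][C@@H:1](C(F)(F)F)[O:2]1`

The two reactions shown share their class: either one, taken from left to right as drawn, is a [4+2] cycloaddition of an alpha-oxoketene with a carbonyl compound to a 1,3-dioxin-4-one.

One group separates the two reactions: the difluoromethyl member carries a difluoromethyl group on C7 where the cyanomethyl member carries a cyanomethyl group. On the left-hand side of each reaction stand two molecules. One is the alpha-oxoketene, in which C7 is doubly bonded to the ketene carbon C3, C3 is doubly bonded to O5, and C7 is also joined to the ketone carbon C8, which bears a methyl group and a double bond to O2. The other is trifluoroacetaldehyde, with its carbonyl group made of C1 and O4. On the right-hand side of each reaction stands one molecule, a six-membered ring with two oxygen atoms in it. In both members the right-hand side has two bonds that the left-hand side lacks: O2-C1 forms, and C3-O4 forms. No pair of atoms bonded on the left-hand side comes apart, but three double bonds are gone: O2-C8 drops to a single bond, C7-C3 drops to a single bond, and C1-O4 drops to a single bond. C8-C7 rises to a double bond. The changed group sits on C7 on both sides, directly on an atom whose bonds change: C7 is one end of C8-C7 and of C7-C3. C7 takes neither new bond; C3, next to it, takes one.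

Both reaction energies are defined alike: the difference between the separate, relaxed molecules of the two sides, with the left-hand side subtracted; the four reaction energies are computed at B3LYP-D3(BJ)/def2-SVP for the gas phase; lower means more negative or less positive, and a lower member is named only where the two differ by more than 1.0 kcal/mol; the same structures, optimised at B3LYP-D3(BJ)/def2-SVP, are used for both kinds of energy, and the harmonic frequencies come from that level; each free energy is that of ideal gases at 1 atm and 298.15 K; a product that is one molecule has less free motion than the two reactants had, and only the free energy counts that loss of entropy. In electronic energy the difluoromethyl member shows a reaction energy of -37.2 kcal/mol, the cyanomethyl member one of -37.5 kcal/mol: a difference of 0.3 kcal/mol, too close to call. In free energy, -15.5 kcal/mol is computed as the reaction energy of the difluoromethyl member, -17.1 kcal/mol as that of the cyanomethyl member, so that the cyanomethyl member lies 1.6 kcal/mol lower. Run the cyanomethyl member's reaction forwards and the difluoromethyl member's backwards, on paper: the energy of that exchange is the cyanomethyl member's reaction energy less the difluoromethyl member's. From electronic energy to free energy, +21.7 kcal/mol is the shift of the difluoromethyl member's reaction energy and +20.4 kcal/mol that of the cyanomethyl member's; the difference was -0.3 kcal/mol and becomes -1.6 kcal/mol: a change of 1.3 kcal/mol. The count for this class covers 824 pairs built from 468 reactions: by size, reaction energies shift by 19.7 kcal/mol in the median and differences change by 0.4 kcal/mol; eight in ten differences change by no more than 0.8 kcal/mol; 551 pairs can be ranked in electronic energy, and in free energy the ranking is unchanged in 498, reversed in 3 and lost, as too close, in 50; this pair was itself counted. If the pair is a new one of this class, carry the difference in electronic energy over unchanged; eight times out of ten the difference in free energy lies within 0.8 kcal/mol of that; the ranking is kept in 498 of 551 ranked pairs; for a single reaction energy the median shift is 19.7 kcal/mol, two times the difference's 0.4 kcal/mol or more; the counts compare one setting with the other and give no verdict on the harmonic treatment. Carried over unchanged, this pair's difference would be off by 1.3 kcal/mol, outside the 0.8 kcal/mol allowed; no ranking can be given in electronic energy; in free energy the cyanomethyl member is the lower.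

How often such an estimate holds was counted on some computed cases of the class; for further cases it may hold less often.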